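When `ClC#[N+][N-]c1ccccc1` meets `C=C[Se]C`, which alkene carbon ends up bonded to the nitrogen that carries the phenyl ring? The labels in `Cl[C:7]#[N+:5][N-:9]c1ccccc1` place the chlorine on C7, a triple bond between C7 and N5, a formal positive charge on N5, and a formal negative charge on N9, which also carries the phenyl ring. The partner `C[Se][CH:8]=[CH2:6]` has a double bond between C8 and C6; C8 carries the methylselanyl group and C6 is the methylene end. C7 and N9 are the atoms that take up new bonds, and each product closes a five-membered ring through C7, N5, N9 and the two alkene carbons. N5 takes up no new bond: it ends as the ring atom between C7 and N9, with a double bond to C7 as drawn. The chlorine stays on C7, the phenyl ring stays on N9, and the selenium stays bonded to C8 and to its methyl group. The drawn products carry no formal charges.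

Two pairings are open. On the path named substituted carbon at carbon, `Cl[C:7]#[N+:5][N-:9]c1ccccc1.C[Se][CH:8]=[CH2:6]>>C[Se][C@@H:8]1[C:7](Cl)=[N:5][N:9](c2ccccc2)[CH2:6]1`, C7-C8 forms and N9-C6 forms: C7 binds the carbon that holds the selenium, and the nitrogen binds the methylene end. On the path named substituted carbon at nitrogen, `Cl[C:7]#[N+:5][N-:9]c1ccccc1.C[Se][CH:8]=[CH2:6]>>C[Se][C@H:8]1[N:9](c2ccccc2)[N:5]=[C:7](Cl)[CH2:6]1`, C7-C6 forms and N9-C8 forms, and the pairing is reversed. On each path the C8-C6 bond drops to a single bond. In one product the methylselanyl group sits on the ring carbon bonded to C7, with C6 between C8 and N9; in the other it sits on the ring carbon bonded to N9, with C6 between C8 and C7. The drawings give the same count on both paths: two new bonds and one new five-membered ring. What they leave open can be put as three questions. How far have the new bonds come at each transition state? What barrier does each path show? And what sets the two transition states apart in their charges?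

The bonds come first, and progress along them is read from bond orders: bond orders are Wiberg bond orders in the IAO basis and charges are IAO charges, at B3LYP-D3(BJ)/def2-SVP. On the substituted carbon at carbon path, the reacting atoms form a ring of five atoms at the transition state. In the computed structure, C7-C8 stands at 22% of its change in bond order at the transition state of the substituted carbon at carbon path, and N9-C6 stands at 18% of its change in bond order. Turning to the rival structure, C7-C6 stands at 21% of its change in bond order at the transition state of the substituted carbon at nitrogen path, and N9-C8 stands at 11% of its change in bond order. As to where the two saddle points stand, the transition state is early in both paths.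

Next come the heights, for two paths that start from the same two molecules. For all energies here, the level is ωB97M-V/def2-TZVP//B3LYP-D3(BJ)/def2-SVP in the gas phase and the energies are given in electronic energy, unless something else is named; a barrier is counted from the separated molecules. Set side by side in the calculation, from the substituted carbon at nitrogen path to the substituted carbon at carbon path the barrier in electronic energy above the separated molecules at ωB97M-V/def2-TZVP//B3LYP-D3(BJ)/def2-SVP in the gas phase goes up by 2.2 kcal/mol, from 2.1 kcal/mol to 4.3 kcal/mol. The substituted carbon at nitrogen path is favoured over the substituted carbon at carbon path, of the paths computed.

Do the two products differ in energy as well? The reaction energy in electronic energy between the separate, relaxed molecules of the two sides at ωB97M-V/def2-TZVP//B3LYP-D3(BJ)/def2-SVP in the gas phase on the substituted carbon at nitrogen path, -77.4 kcal/mol, and that on the substituted carbon at carbon path, -77.0 kcal/mol, are about the same.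

That leaves the transition states themselves, atom by atom. What charge does C7 carry at each saddle point? The charge on C7 at the transition state of the substituted carbon at nitrogen path, -0.07 e, is more negative than that at the transition state of the substituted carbon at carbon path, -0.04 e. And N9, the nitrogen with the phenyl ring? The charge on N9 at the transition state of the substituted carbon at nitrogen path, -0.19 e, and that at the transition state of the substituted carbon at carbon path, -0.18 e, are about the same. The alkene carbons remain. The computed structure with the new N9-C8 bond shows a charge of -0.30 e on C6 at the transition state of the substituted carbon at nitrogen path and a charge of -0.28 e on C8. The structure with the new N9-C6 bond shows a charge of -0.26 e on C8 at the transition state of the substituted carbon at carbon path and a charge of -0.30 e on C6.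

One further comparison concerns the barriers at the level of the geometries. The barrier in electronic energy above the separated molecules at B3LYP-D3(BJ)/def2-SVP in the gas phase on the substituted carbon at carbon path, 0.0 kcal/mol, is higher than that on the substituted carbon at nitrogen path, -3.2 kcal/mol.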